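`O=[C:6]1[CH2:4][CH:8]=[C:2]1C(F)(F)F`

A carbonyl group and a trifluoromethyl group sit on neighbouring carbons of the reactant, whose ring has four members. The carbonyl carbon C6 is bonded to the methylene carbon C4 and to C2. C2 bears the trifluoromethyl group and is doubly bonded to C8, which carries one hydrogen and closes the ring at C4. C4 carries only its two hydrogens. The step as drawn is `O=[C:6]1[CH2:4][CH:8]=[C:2]1C(F)(F)F>>O=[C:6]=[C:2](C(F)(F)F)[CH:8]=[CH2:4]`. As drawn, from left to right, this step is an electrocyclic ring opening of a cyclobutenone to a vinylketene. In the drawn structures C6-C4 breaks, C6-C2 rises to a double bond, C8-C4 rises to a double bond, and C2-C8 drops to a single bond.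

From the structures one would expect ketene character to be partly present at the transition state already. The forecaster reasoned that the trifluoromethyl group on C2 should stabilize the ketene by drawing density from that carbon. It expected the same stabilization to take a little off the barrier. The forecaster concluded that the reaction should be very slightly uphill and close to thermoneutral.

For the numbers that follow, the level is ωB97M-V/def2-TZVP//B3LYP-D3(BJ)/def2-SVP in the gas phase and the energies are given in electronic energy, unless something else is named; a barrier is counted from the reactant at its lowest located minimum. The calculation finds for this opening a barrier in electronic energy above the reactant at its lowest located minimum at ωB97M-V/def2-TZVP//B3LYP-D3(BJ)/def2-SVP in the gas phase that comes to 28.1 kcal/mol. On the height of this climb, the blind forecast of 27.0 kcal/mol for the barrier in electronic energy above the reactant at its lowest located minimum at ωB97M-V/def2-TZVP//B3LYP-D3(BJ)/def2-SVP in the gas phase came out 1.1 kcal/mol too low, which counts as a hit.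

The same saddle point can be quoted in other kinds of energy. Counting zero-point motion yields a barrier in electronic energy with zero-point energy above the reactant at its lowest located minimum at ωB97M-V/def2-TZVP//B3LYP-D3(BJ)/def2-SVP in the gas phase that comes to 26.4 kcal/mol. Enthalpy comes next, with a barrier in enthalpy above the reactant at its lowest located minimum at ωB97M-V/def2-TZVP//B3LYP-D3(BJ)/def2-SVP in the gas phase that comes to 26.5 kcal/mol. The harmonic treatment of the vibrations then provides a barrier in free energy (harmonic, 1 atm) above the reactant at its lowest located minimum at ωB97M-V/def2-TZVP//B3LYP-D3(BJ)/def2-SVP in the gas phase that comes to 26.2 kcal/mol. Handling the low modes after Grimme provides a barrier in free energy (low modes after Grimme, 1 atm) above the reactant at its lowest located minimum at ωB97M-V/def2-TZVP//B3LYP-D3(BJ)/def2-SVP in the gas phase that comes to 26.3 kcal/mol.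

The standard state of a free energy for a dissolved species is the reference concentration to which its value refers. With that molar reference, the harmonic treatment stands at a barrier in free energy (harmonic, 1 M) above the reactant at its lowest located minimum at ωB97M-V/def2-TZVP//B3LYP-D3(BJ)/def2-SVP in the gas phase that comes to 26.2 kcal/mol. The low-mode treatment on the molar reference stands at a barrier in free energy (low modes after Grimme, 1 M) above the reactant at its lowest located minimum at ωB97M-V/def2-TZVP//B3LYP-D3(BJ)/def2-SVP in the gas phase that comes to 26.3 kcal/mol.

Where the step leads is the last question. The path has a -2.3 kcal/mol reaction energy in electronic energy between the minima at the two ends of the path at ωB97M-V/def2-TZVP//B3LYP-D3(BJ)/def2-SVP in the gas phase. The same path shows a -4.5 kcal/mol reaction energy in electronic energy between the minima at the two ends of the path at B3LYP-D3(BJ)/def2-SVP in the gas phase. The two sides have a -2.9 kcal/mol reaction energy in electronic energy between the separate, relaxed molecules of the two sides at ωB97M-V/def2-TZVP//B3LYP-D3(BJ)/def2-SVP in the gas phase. The blind forecast of 2.0 kcal/mol for the reaction energy in electronic energy between the separate, relaxed molecules of the two sides at ωB97M-V/def2-TZVP//B3LYP-D3(BJ)/def2-SVP in the gas phase came out 4.9 kcal/mol too high.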